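Look at the labels in `Fc1c(F)c(F)c(-[c:4]2nc[cH:8][n:6][n:3]2)c(F)c1F.c1csc([C:7]#[CH:9])c1>>Fc1c(F)c(F)c(-[c:4]2nc[cH:8][c:7](-c3cccs3)[cH:9]2)c(F)c1F.[N:6]#[N:3]`: C4-C9 and C8-C7 have to form, and C4-N3 and N6-C8 have to break. What holds these atoms at the start? The ring of the first molecule has six atoms, three of them nitrogen. A pentafluorophenyl ring stands on C4, and N3 and N6 are neighbours. In the second molecule, C7 carries the thiophene ring and C9 carries a hydrogen. At the end of the step, N3 and N6 have left as dinitrogen, and C4, C9, C7 and C8 all stand in a pyridine ring.

As drawn, from left to right, this step is a Diels-Alder reaction of a triazine or pyridazine with an alkyne in which dinitrogen leaves in the same kinetic step. From the saddle point the path followed at this level leads down to the aromatic ring and dinitrogen and passes the bicyclic adduct's geometry without stopping at a minimum.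

So how high is the barrier? And when you say "the barrier", which kind of energy do you mean, and where does your count begin? Let us fix our ground.

Unless something else is named, an energy here is an electronic energy at ωB97M-V/def2-TZVP on geometries from B3LYP-D3(BJ)/def2-SVP in the gas phase and a barrier is counted from the separated molecules.

On that footing, the calculation places the saddle point at a barrier of 25.1 kcal/mol above the separated molecules, in electronic energy at ωB97M-V/def2-TZVP//B3LYP-D3(BJ)/def2-SVP in the gas phase. Now walk through the kinds of energy, one at a time. Next comes a barrier of 25.4 kcal/mol above the separated molecules, in electronic energy with zero-point energy at ωB97M-V/def2-TZVP//B3LYP-D3(BJ)/def2-SVP in the gas phase.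

What about enthalpy? The enthalpy of activation is the enthalpy of the saddle point minus that of the reactants, the heat taken up in reaching it at constant pressure. For this step you have a barrier of 25.0 kcal/mol above the separated molecules, in enthalpy at ωB97M-V/def2-TZVP//B3LYP-D3(BJ)/def2-SVP in the gas phase.

Now turn to free energy. Here you read a barrier of 38.7 kcal/mol above the separated molecules, in free energy (harmonic, 1 atm) at ωB97M-V/def2-TZVP//B3LYP-D3(BJ)/def2-SVP in the gas phase. And the low modes? That treatment gives a barrier of 40.0 kcal/mol above the separated molecules, in free energy (low modes after Grimme, 1 atm) at ωB97M-V/def2-TZVP//B3LYP-D3(BJ)/def2-SVP in the gas phase.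

Then comes the standard state. The harmonic treatment has a barrier of 36.8 kcal/mol above the separated molecules, in free energy (harmonic, 1 M) at ωB97M-V/def2-TZVP//B3LYP-D3(BJ)/def2-SVP in the gas phase. The low-mode treatment has a barrier of 38.1 kcal/mol above the separated molecules, in free energy (low modes after Grimme, 1 M) at ωB97M-V/def2-TZVP//B3LYP-D3(BJ)/def2-SVP in the gas phase.

Where else can you start counting? The two partners also form a complex, and that gives you a second zero. From there the saddle point stands at a barrier of 30.8 kcal/mol above the complex of the two partners, in electronic energy at ωB97M-V/def2-TZVP//B3LYP-D3(BJ)/def2-SVP in the gas phase. The free-energy count from the complex shows a barrier of 34.3 kcal/mol above the complex of the two partners, in free energy (harmonic, 1 M) at ωB97M-V/def2-TZVP//B3LYP-D3(BJ)/def2-SVP in the gas phase.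

How far apart do the two zeros lie? Counted from the complex of the two partners the barrier in electronic energy at B3LYP-D3(BJ)/def2-SVP in the gas phase is 8.3 kcal/mol higher than counted from the separated molecules. The depth of the complex is no sharp number here: in a double-zeta basis close partners borrow each other's basis functions, and that lowers both the complex and the transition state by a few kcal/mol against the separated molecules.

And where does the step lead? The path has a reaction energy that comes to -99.9 kcal/mol between the minima at the two ends of the path, in electronic energy at ωB97M-V/def2-TZVP//B3LYP-D3(BJ)/def2-SVP in the gas phase. The geometry method shows a reaction energy that comes to -96.1 kcal/mol between the minima at the two ends of the path, in electronic energy at B3LYP-D3(BJ)/def2-SVP in the gas phase.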